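`C/[N:4]=[C:9](\CC#N)[O:8][c:7]1ccccc1>>C[N:4]([C:9](CC#N)=[O:8])[c:7]1ccccc1`

`C/[N:4]=[C:9](\c1ccccc1)[O:8][c:7]1ccccc1>>C[N:4]([C:9](c1ccccc1)=[O:8])[c:7]1ccccc1`

The two reactions drawn here belong to one class: read from left to right, each is a Chapman rearrangement.

The single change between the two structures is the group on C9: a cyanomethyl group in the cyanomethyl member, a phenyl group in the phenyl member. Everything else in the two reactants is identical. Each reactant is a phenyl imidate: C9 is double-bonded to N4 and single-bonded to O8, N4 carries a methyl group, and O8 carries a phenyl ring through its ring carbon C7. In the cyanomethyl member, the group on C9 is a methylene carbon bearing a cyano group; in the phenyl member, it is a benzene ring bound directly through one ring carbon. In both reactions the ring bearing C7 changes its attachment from oxygen to nitrogen: the C7-N4 bond forms and the C7-O8 bond breaks. The O8-C9 bond rises to a double bond, and the C9-N4 bond drops to a single bond. The varied group is attached to C9, an atom that keeps its three neighbours while its bonds to N4 and O8 change order; C9 stands directly next to N4, which gains a bond, and to O8, which loses one. The products are tertiary amides in which C9 is a carbonyl carbon and N4 carries the methyl group, the ring bearing C7 and C9: a cyanoacetamide from the cyanomethyl member, a benzamide from the phenyl member.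

All barriers here are electronic energies from one level, B3LYP-D3(BJ)/def2-SVP; no lower barrier is named where the two lie within 1.0 kcal/mol; either member's barrier starts from the reactant at its lowest located minimum; each structure is the one optimised in the gas phase, and the solvent model is laid on it by a single point. In the gas phase, the cyanomethyl member has a barrier of 42.5 kcal/mol and the phenyl member one of 39.3 kcal/mol, a gap of 3.2 kcal/mol with the phenyl member as the lower. The barriers in a conductor-like polarizable continuum model of acetonitrile are 41.5 kcal/mol for the cyanomethyl member and 37.8 kcal/mol for the phenyl member; the gap is 3.7 kcal/mol, and the lower barrier is the phenyl member's. Between the gas phase and the conductor-like model of acetonitrile the two barriers move by -1.0 kcal/mol (the cyanomethyl member) and -1.5 kcal/mol (the phenyl member); the gap between the two, counted as the phenyl member's barrier less the cyanomethyl member's, changes from -3.2 kcal/mol to -3.7 kcal/mol, by 0.5 kcal/mol. For the 178 pairs counted in this class, which 132 reactions make up, a gap moves by 0.7 kcal/mol in the median where a barrier moves by 2.1 kcal/mol (sizes alone), and by 1.6 kcal/mol or less in eight pairs of ten; of the 99 pairs whose gap is called in the gas phase, the order is kept in the conductor-like model of acetonitrile by 77, turned round by none and too close to call for 22; this pair is among those counted. Where a further pair of the class comes in, the gap in the gas phase stands for the gap in the conductor-like model of acetonitrile, give or take 1.6 kcal/mol in eight cases of ten; the barriers themselves move at least twice as far: 2.1 kcal/mol in the median against 0.7 kcal/mol; how true the continuum model is lies outside these numbers. For this pair the gap's move is 0.5 kcal/mol: within the 1.6 kcal/mol of eight in ten; the order of the two holds, with the phenyl member the lower in the gas phase as in the conductor-like model of acetonitrile.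

How often such an estimate holds was counted on some computed cases of the class; for further cases it may hold less often.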